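The forecaster's first thought on seeing `Fc1ccc([C:1]#[N+:8][O-:6])cc1.C1CC1[C:5]#[CH:2]>>Fc1ccc(-[c:1]2[n:8][o:6][c:5](C3CC3)[cH:2]2)cc1` was that the main cost should be the bending of the linear dipole. The step drawn here, read from left to right, is a 1,3-dipolar cycloaddition of a nitrile oxide to an alkyne. Partner A is `[O-:6][N+:8]#[C:1]c1ccc(F)cc1`, which bears C1, O6 and N8, and partner B is `[CH:2]#[C:5]C1CC1`, which bears C2 and C5. In partner A a chain of three atoms runs from C1 through N8 to O6. C1 is triple-bonded to N8 and carries the para-fluorophenyl ring, N8 bears a formal positive charge, and O6 bears a formal negative one. Partner B is a terminal alkyne: C2 carries a hydrogen, C5 carries the cyclopropyl group, and a triple bond joins the two. Two bonds must form: C1-C2 joins the carbon end of the chain to the hydrogen-bearing alkyne carbon, and O6-C5 joins the oxygen end to the substituted alkyne carbon. In the product the atoms C1, N8, O6, C5 and C2 make up a five-membered ring, with the fluorophenyl ring on C1, the cyclopropyl group on C5 and the hydrogen still on C2. C1-N8, drawn triple in partner A, is drawn double in the product, and the same holds for C2-C5 in partner B.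

The forecaster reasoned that no strong charge transfer should be needed on the way to the saddle point. It reasoned that the large stabilisation of the new ring would arrive only after the transition state, and that bending the dipole would remain the main expense. On the forecaster's reckoning these points would fix the height of the barrier. The forecaster judged the ring closure to be strongly exothermic, and it inferred that the saddle point should stand well before the midpoint of the path. That would make the transition state early, with the alkyne only slightly bent and the dipole only partly bent. For the two new contacts the forecaster assumed that C1 should have the larger orbital coefficient in the frontier orbital of the dipole. It expected C2 to be the more accessible and polarizable end of the alkyne, and it expected the cyclopropyl group on C5 to keep the oxygen contact the longer one. Both thoughts should make C1-C2 the shorter contact at the transition state, with O6-C5 the longer.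

The geometry of the saddle point comes first. The optimised structure has C1-C2 at 2.20 Å at the transition state. The forecast of 2.20 Å for C1-C2 came out exactly right, which counts as a hit. The contact on the oxygen side appears as O6-C5 at 2.43 Å. The forecast of 2.45 Å for O6-C5 came out 0.02 Å too long, which counts as a hit. The closed ring has C1-C2 at 1.43 Å at the product end of the path and O6-C5 at 1.35 Å.

How far have the bonds come at the saddle point? The charges are IAO charges and the bond orders are of Wiberg's kind, in the IAO basis, at B3LYP-D3(BJ)/def2-SVP. The computed structure shows C1-C2 with a bond order of 0.27 at the transition state and O6-C5 with a bond order of 0.17. The bonds present in the partners from the start appear as N8-O6 with a bond order of 1.42, C1-N8 with a bond order of 2.07 and C2-C5 with a bond order of 2.58. C1-C2 has made 22% of its change in bond order, and O6-C5 has made 15% of its change in bond order. On average the two forming bonds stand at 18% of their change in bond order. The blind forecast that the transition state would be early holds: the transition state is early. The path runs in one stage, and along the path C1-C2 changes before O6-C5.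

The frontier orbitals of the separate molecules come next. Partner A has the HOMO of partner A at -6.5 eV at B3LYP-D3(BJ)/def2-SVP and the LUMO of partner A at -1.6 eV at B3LYP-D3(BJ)/def2-SVP. Partner B has the HOMO of partner B at -6.8 eV at B3LYP-D3(BJ)/def2-SVP and the LUMO of partner B at 0.9 eV at B3LYP-D3(BJ)/def2-SVP. The gap from the HOMO of partner A to the LUMO of partner B at B3LYP-D3(BJ)/def2-SVP, 7.4 eV, is larger than the gap from the HOMO of partner B to the LUMO of partner A at B3LYP-D3(BJ)/def2-SVP, 5.3 eV.

Now the energetics of the step. Energies are given in electronic energy at ωB97M-V/def2-TZVP//B3LYP-D3(BJ)/def2-SVP in the gas phase, unless something else is named, and a barrier is counted from the separated molecules. The two sides of the reaction differ by a reaction energy of -86.7 kcal/mol in electronic energy between the separate, relaxed molecules of the two sides at ωB97M-V/def2-TZVP//B3LYP-D3(BJ)/def2-SVP in the gas phase. The height of the saddle point can be split into what each partner pays to take up its shape and what their contact gives back. The 16.6 kcal/mol of electronic energy to distort partner A, the 5.4 kcal/mol of electronic energy to distort partner B and the electronic interaction energy of -11.4 kcal/mol between them add up to the barrier of 10.6 kcal/mol in electronic energy above the separated molecules at B3LYP-D3(BJ)/def2-SVP in the gas phase. For the same saddle point, the calculation arrives at a barrier in electronic energy above the separated molecules at ωB97M-V/def2-TZVP//B3LYP-D3(BJ)/def2-SVP in the gas phase that comes to 14.7 kcal/mol. The blind forecast of 12.5 kcal/mol for the barrier in electronic energy above the separated molecules at ωB97M-V/def2-TZVP//B3LYP-D3(BJ)/def2-SVP in the gas phase came out 2.2 kcal/mol too low.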